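Which bonds have to be made and broken when `CO[C:5](=[O:4])[CH-:9][N+:3]#[C:8]c1ccco1>>CO[c:5]1[o:4][c:8](-c2ccco2)[n:3][cH:9]1` is read from left to right?

The step drawn here, read from left to right, is a ring closure of a C-acyl nitrile ylide to an oxazole.

C8-O4 forms, and it is the one new bond on the product side: the carbonyl oxygen O4 of the ester group is joined to C8. No bond breaks outright, yet three bonds are drawn differently on the two sides. C5-O4, a double bond in the ester group, drops to a single bond. C9-C5, a single bond on the left, rises to a double bond in the Kekulé form of the right side. C8-N3, a triple bond on the left, drops to a double bond in that same Kekulé form.

The reactant is an open chain that runs from O4 over C5, C9 and N3 to C8, and the new bond links the two ends of that chain. It carries two formal charges: the negative one stands on C9, which bears one hydrogen, and the positive one on N3. The product carries no formal charge. It is an oxazole, a five-membered ring with one oxygen and one nitrogen. The methoxy group stands on C5, where it is part of the ester on the left and a ring substituent on the right. The furan ring stands on C8.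

The class is one in which one molecule becomes another; a single level serves throughout, B3LYP-D3(BJ)/def2-SVP in the gas phase, for geometries and harmonic frequencies too; for both reaction energies the reactant side's energy is taken off the product side's: a difference between the reactant and the product, each at its lowest located minimum. The electronic reaction energy of this step, -19.2 kcal/mol, becomes -17.3 kcal/mol with zero-point energy: the correction amounts to +1.9 kcal/mol. Every vibration keeps some energy even at absolute zero, its zero-point energy, and the correction is the change of that energy; no molecule is gained or lost here, so the correction reflects stiffer or softer vibrations, not more or fewer of them. Leaving the class aside and counting all 17,607 computed steps in which one molecule becomes another, none larger than 26 non-hydrogen atoms, 0.0 kcal/mol is the median correction, and from -0.9 kcal/mol to +1.9 kcal/mol lie four in five; a step of an unknown class can go by the rule by the count of molecules: its electronic reaction energy alone, with a margin of 1.9 kcal/mol. The 54 steps counted for this class have their median correction at +2.2 kcal/mol, and four in five of the corrections lie between +1.8 kcal/mol and +2.5 kcal/mol; this step lies inside that range. To estimate the reaction energy with zero-point energy of a further step of this class, add 2.2 kcal/mol to its electronic reaction energy and allow a margin of 0.4 kcal/mol, that range's farthest reach from its median, which covers at least four in five of the counted steps; both margins are on the correction between the two kinds of energy, neither on the level's own error. On this step the rule by the count of molecules adds nothing: -19.2 kcal/mol against -17.3 kcal/mol computed, 1.9 kcal/mol apart, inside the count's margin of 1.9 kcal/mol. By the class's median, -19.2 kcal/mol plus 2.2 kcal/mol, the estimate for this step is -17.0 kcal/mol: a gap of 0.3 kcal/mol to the computed -17.3 kcal/mol, inside the class's margin of 0.4 kcal/mol; of the two the class's rule lands nearer. B3LYP-D3(BJ)/def2-SVP puts this step's electronic reaction energy too high: on the same geometries ωB97M-V/def2-TZVP gives -26.7 kcal/mol.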